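The question is which bonds have to be made and broken in `N#C[S@:6](=O)[O:8][CH2:5][C:9]#[CH:3]>>N#C[S@@:6](=O)([CH:3]=[C:9]=[CH2:5])=[O:8]`, and what margin belongs on the barrier of a further step of its class. As drawn, from left to right, this step is a [2,3] rearrangement of a propargyl sulfinate to an allenyl sulfone. C3-S6 has to be made and C5-O8 has to be broken. In the reactant, S6 bears a cyano group, a terminal oxygen and O8; O8 is joined to the methylene carbon C5, and C3 is the alkyne end with one hydrogen. In the product, S6 bears C3 and two terminal oxygens, one of them O8, and C5 is a methylene end. C3-C9 is drawn triple in the reactant and double in the product; C9-C5 and O8-S6 are drawn single in the reactant and double in the product. At the saddle point, the reacting atoms form a ring of five atoms. A barrier is counted from the reactant at its lowest located minimum; barriers are told in electronic energy, at B3LYP-D3(BJ)/def2-SVP; no structure was relaxed in a solvent model: each such model acts on the gas-phase geometries as they are. This step's barrier is 38.9 kcal/mol in the gas phase and 37.8 kcal/mol in a conductor-like polarizable continuum model of toluene; the shift with the change of medium is -1.1 kcal/mol. In the class as counted, 79 steps, the shift of the barrier has -1.0 kcal/mol as its median and -1.6 kcal/mol to -0.7 kcal/mol as the span of eight in ten; this step belongs to those counted and lies within that span. If a further step of this class is in question, take 1.0 kcal/mol off its barrier in the gas phase to estimate the one in the conductor-like model of toluene; the margin on that is 0.6 kcal/mol, the farthest that the span runs from its median; the margin is on the shift alone, not on how true the continuum model is; the margin of this class is larger than half of its median shift (0.6 kcal/mol against 1.0 kcal/mol): in eight of ten counted steps the barrier shifts the same way, by -1.6 kcal/mol at one end and -0.7 kcal/mol at the other. On the present step 38.9 kcal/mol less 1.0 kcal/mol comes out at 37.9 kcal/mol, while the conductor-like model of toluene gives 37.8 kcal/mol; the gap, 0.1 kcal/mol, lies inside the margin; had nothing been taken off, 1.1 kcal/mol would lie between the two.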